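Start with what hangs on the reacting atoms in `C[C:8](C)=[S+:9][O-:6].O=[N+]([O-])c1ccc([C:5]#[CH:3])cc1>>C[C:8]1(C)[S:9][O:6][C:5](c2ccc([N+](=O)[O-])cc2)=[CH:3]1`: C8 bears two methyl groups, C5 bears a para-nitrophenyl ring, and C3 bears one hydrogen. As drawn, from left to right, this step is a 1,3-dipolar cycloaddition of a sulfine (a thiocarbonyl oxide) to an alkyne. On the left, the sulfine is a chain of three atoms, C8, S9 and O6, with C8-S9 drawn as a double bond, a formal positive charge on S9 and a formal negative charge on O6. O6 is bonded to S9 alone. Its partner is a terminal alkyne: C5 and C3 are joined by a triple bond, C5 is the carbon attached to the aromatic ring, and C3 is the end carbon. The nitro group stands para to the alkyne on that ring. On the right there is one molecule, built around a five-membered ring of three carbons, one sulfur and one oxygen, with the sulfur and the oxygen neighbours in the ring. Two bonds form: C8-C3 joins the carbon end of the sulfine to the end carbon of the alkyne, and O6-C5 joins the sulfine oxygen to the aryl-bearing alkyne carbon. C8-S9 drops to a single bond. C3-C5, triple on the left, is drawn as a double bond on the right, the only double bond in the new ring. The formal charges on S9 and O6 are absent from the product as drawn. C8 has four single bonds there, to its two methyl carbons, S9 and C3. By reaction energy is meant the difference between the separate, relaxed molecules of the two sides; the energies are electronic, in the gas phase; both levels are run on one set of geometries, from B3LYP-D3(BJ)/def2-SVP. The reaction energy of this step is -60.3 kcal/mol at B3LYP-D3(BJ)/def2-SVP, -41.9 kcal/mol at B3LYP-D3(BJ)/def2-TZVP, a shift of +18.4 kcal/mol. Among the 679 steps counted for this class, the same change of level shifts the reaction energy by +19.0 kcal/mol in the median, by +17.7 kcal/mol to +20.7 kcal/mol in eight of ten; among those counted, this step lies inside that span. With a further step of this class in hand, the estimate of the reaction energy at B3LYP-D3(BJ)/def2-TZVP is the value at B3LYP-D3(BJ)/def2-SVP plus 19.0 kcal/mol, give or take 1.7 kcal/mol (how far that span reaches from its median); the margin is on the shift between the two levels alone, not on how accurate either level is. For this step the rule yields -60.3 kcal/mol plus 19.0 kcal/mol, that is -41.3 kcal/mol; at B3LYP-D3(BJ)/def2-TZVP the calculation gives -41.9 kcal/mol; the two values lie 0.6 kcal/mol apart, inside the margin.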